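Bonds to make, in `O=C1CC[N+:6](=[CH2:9])[N-:8]1.C[C:3](C1CC1)=[CH2:4]>>C[C@@:3]1(C2CC2)[CH2:9][N:6]2CCC(=O)[N:8]2[CH2:4]1`: C9-C3 and N8-C4. Nothing is cut outright as drawn. C9-N6 drops to a single bond, and C3-C4 drops to a single bond.

As drawn, from left to right, this step is a 1,3-dipolar cycloaddition of an azomethine imine to an alkene.

Going through the partners atom by atom, so I can redraw them later. In `[CH2:9]=[N+:6]1CCC(=O)[N-:8]1` the ring holds N6 and N8 side by side. N6 carries the positive charge and the double bond to the exocyclic methylene C9. N8 carries the negative charge and is bonded to the carbonyl carbon. Two ring methylene groups link N6 to that carbonyl carbon. In `[CH2:4]=[C:3](C)C1CC1` C3 bears a methyl group and a cyclopropyl group, and C4 is a bare methylene end, joined to C3 by the double bond. The three-atom unit C9, N6, N8 has its two ends on the alkene carbons in the drawing, so C9 goes to C3 and N8 goes to C4.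

`C[C@@:3]1(C2CC2)[CH2:9][N:6]2CCC(=O)[N:8]2[CH2:4]1` has two five-membered rings sharing a bond. There C3 is a quaternary carbon carrying methyl, cyclopropyl, C9 and C4. The drawn product shows neither charge on N6 or N8. The carbonyl group, the two ring methylene groups and the cyclopropane ring are bystanders in the drawing: none of their bonds changes.

The transition state in the calculation is the exo one, with the methyl group on C3 as reference.

Conventions for these notes. Unless something else is named, an energy here is an electronic energy at B3LYP-D3(BJ)/def2-SVP in the gas phase and a barrier is counted from the complex of the two partners. The bond orders are of Wiberg's kind, in the IAO basis and the charges are IAO charges.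

Now the path itself. The path has a single stage. The atoms to watch are C9 with C3 and N8 with C4. How long are C9-C3 and N8-C4 at a point on the way up? Once 24% of the stretch of the path in which the bonds change lies behind, the electronic energy at B3LYP-D3(BJ)/def2-SVP in the gas phase has come to 11.0 kcal/mol above the complex of the two partners; C9-C3 measures 2.48 Å (bond order 0.13), N8-C4 measures 2.42 Å (0.13).

Where does the transition state lie? The transition state lies at 47% of the stretch of the path in which the bonds change.

How far have the bond changes come there? Judged by how far the bond changes have come at the transition state, 38% on average (under 40% early, over 60% late), the transition state is early; the per cent of the stretch says where it lies on the way, which is another measure.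

How high is the barrier? The calculation gives a 15.5 kcal/mol barrier at B3LYP-D3(BJ)/def2-SVP in the gas phase, in electronic energy, above the complex of the two partners. Beside it stands a 19.1 kcal/mol barrier at ωB97M-V/def2-TZVP//B3LYP-D3(BJ)/def2-SVP in the gas phase, in electronic energy, above the complex of the two partners.

Then the same atoms again, C9 with C3 and N8 with C4, on the product side of the saddle point. Once 76% of the stretch of the path in which the bonds change lies behind, the electronic energy at B3LYP-D3(BJ)/def2-SVP in the gas phase has come to 1.5 kcal/mol above the complex of the two partners; C9-C3 measures 1.75 Å (bond order 0.82), N8-C4 measures 1.90 Å (0.70).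

The point at 76% of that stretch is not the path's end: its energy stands 34.7 kcal/mol above the minimum at the product end of the path. The step comes with a reaction energy of -33.2 kcal/mol at B3LYP-D3(BJ)/def2-SVP in the gas phase, in electronic energy, between the minima at the two ends of the path.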